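`F[C:7](=[CH2:2])[CH:8]=[O:1].CCO[CH:4]=[CH2:5]`

Student: How far does the computed barrier of this cycloaddition differ from one level of theory to another?

Tutor: Begin with the ring of atoms in which the bonds change. At the saddle point the reacting atoms O1, C8, C7, C2, C5 and C4 form a ring of six, in the exo arrangement. The whole step is `F[C:7](=[CH2:2])[CH:8]=[O:1].CCO[CH:4]=[CH2:5]>>CCO[C@H:4]1[O:1][CH:8]=[C:7](F)[CH2:2][CH2:5]1`. One molecule, `F[C:7](=[CH2:2])[CH:8]=[O:1]`, brings the chain from O1 through C8 and C7 to C2, with fluorine on C7. The other, `CCO[CH:4]=[CH2:5]`, brings C4, which bears the ethoxy group, and C5. Two bonds form: C2-C5 is a new bond between carbons, and O1-C4 is a new bond from the aldehyde oxygen to the carbon that bears the ethoxy group. Inside the ring, C2-C7 drops to a single bond, C8-O1 drops to a single bond, C5-C4 drops to a single bond, and C7-C8 rises to a double bond. The product is `CCO[C@@H]1CCC(F)=CO1`.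

The saddle point and the minima on both sides were optimised at B3LYP-D3(BJ)/def2-SVP; every other level is a single point on those structures. Two questions are open. What does each other level do to the barrier? And how high is the barrier at each of them?

A word on conventions: unless something else is named, an energy here is an electronic energy at B3LYP-D3(BJ)/def2-SVP in the gas phase, and a barrier is counted from the separated molecules.

Take the shifts by level name, beginning with the other basis set under the same functional. For this saddle point, set against B3LYP-D3(BJ)/def2-SVP, B3LYP-D3(BJ)/6-31G(d)//B3LYP-D3(BJ)/def2-SVP moves the barrier, counted from the separated molecules, by 0.4 kcal/mol, which counts as about the same, both in electronic energy in the gas phase. Then comes the remaining level, where, set against B3LYP-D3(BJ)/def2-SVP, ωB97M-V/def2-TZVP//B3LYP-D3(BJ)/def2-SVP raises the barrier, counted from the separated molecules, by 8.2 kcal/mol, both in electronic energy in the gas phase.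

Now the barriers themselves: keeping the structures of the saddle point and of the minima on both sides as B3LYP-D3(BJ)/def2-SVP gave them, the barrier in electronic energy above the separated molecules in the gas phase is 12.2 kcal/mol at B3LYP-D3(BJ)/def2-SVP, 11.8 kcal/mol at B3LYP-D3(BJ)/6-31G(d) and 20.5 kcal/mol at ωB97M-V/def2-TZVP.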